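`[CH:5]#[N+:2][S-:1].CO[CH:3]=[CH2:9]`

Right, class, pencils out, and let us begin with the bonds. Two bonds have to be made, C5-C3 and S1-C9. As drawn, nothing breaks outright, but two bonds change their order. C5-N2 is a triple bond in the reactant and a double bond in the product, and C3-C9 drops to a single bond.

Who are the players? The whole reaction is `[CH:5]#[N+:2][S-:1].CO[CH:3]=[CH2:9]>>CO[C@@H:3]1[CH:5]=[N:2][S:1][CH2:9]1`. One partner is `[CH:5]#[N+:2][S-:1]`, a chain of three atoms: C5 at one end, N2 in the middle with a formal plus charge, and S1 at the other end with a formal minus charge. The other partner is `CO[CH:3]=[CH2:9]`, with a methoxy group on C3 and a methylene end at C9.

Which atoms meet which? C5 meets C3, the carbon that bears the methoxy group, and S1 meets C9, the methylene end. So the two ends of the chain bridge the two carbons of the double bond, and a ring closes. What do you get? The product `CO[C@@H:3]1[CH:5]=[N:2][S:1][CH2:9]1` is a five-membered ring. Follow it round with me: S1 is joined to N2, N2 is doubly bonded to C5, C5 is joined to C3, C3 is joined to C9, and C9 is joined back to S1. The formal charges on N2 and S1 are gone in the drawn product.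

So what is still open? How high is the barrier? Where on the path does the transition state lie? In how many stages do the bonds change? And where along the way does each new bond reach the middle of its change?

You need two notes in your margin for the walk. What follows is electronic energy at B3LYP-D3(BJ)/def2-SVP in the gas phase wherever nothing else is named, with each barrier counted from the complex of the two partners. The bond orders are of Wiberg's kind, in the IAO basis.

Start near the reactant end and put your finger on the pairs of atoms that have to meet: at 2% of the stretch of the path in which the bonds change the electronic energy at B3LYP-D3(BJ)/def2-SVP in the gas phase is 7.2 kcal/mol above the complex of the two partners, with C5-C3 at 2.59 Å (bond order 0.06), S1-C9 at 2.99 Å (0.06).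

Now move up to the top of the path. How high is it? The calculation finds a barrier of 14.0 kcal/mol in electronic energy above the complex of the two partners at B3LYP-D3(BJ)/def2-SVP in the gas phase. Right beside that figure stands a barrier of 17.6 kcal/mol in electronic energy above the complex of the two partners at ωB97M-V/def2-TZVP//B3LYP-D3(BJ)/def2-SVP in the gas phase.

Where does that top sit? The transition state lies at 34% of the stretch of the path in which the bonds change. And how do we class it? Judged by how far the bond changes have come, the transition state is early.

Now turn your attention to the new bonds themselves. In how many stages does all this happen? Along the path the bonds change in one stage. And each new bond on its own? C5-C3 reaches half of its change at 44% of the stretch of the path in which the bonds change, and S1-C9 reaches half of its change at 49% of that stretch.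

Last stop on our walk: go to the other end of the stretch, and look at the ring of the product and the same pairs of atoms. Toward the product end, at 96% of the stretch of the path in which the bonds change the electronic energy at B3LYP-D3(BJ)/def2-SVP in the gas phase is 21.2 kcal/mol below the complex of the two partners, with C5-C3 at 1.54 Å (bond order 0.95), S1-C9 at 2.17 Å (0.88).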